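How close can somebody come to this transition state and its barrier from the drawing alone?

Let us begin with what the forecaster could see, and what not. It could see the structures, the bonds that change, the level and the medium, and it could see no number of the calculation.

The reaction as drawn is `COC(=O)[C:4]1=[C:1](c2cccc(F)c2)[CH2:3][C:8](=O)[O:9][CH2:5]1>>COC(=O)[C:4]([C:1](c1cccc(F)c1)=[CH2:3])=[CH2:5].O=[C:8]=[O:9]`.

As drawn, from left to right, this step is a retro-hetero-Diels-Alder loss of carbon dioxide from a 3,6-dihydro-2-pyranone to a diene.

Now read the drawing atom by atom. The ring has six members: C4, C1, C3, C8, O9 and C5. C1 and C4 carry the double bond of the ring. C1 bears the fluorine-substituted aryl group, and C4 bears the methyl ester group. C3 is a methylene between C1 and the carbonyl carbon C8, while C5 is a methylene between C4 and the ring oxygen O9. Two bonds break, C3-C8 and C5-O9. In the same step C3-C1 rises to a double bond, C4-C5 rises to a double bond, O9-C8 rises to a double bond, and C1-C4 drops to a single bond.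

From there the forecaster built its case. The forecaster reasoned that the aryl group on C1 and the ester group on C4 would conjugate with the forming diene. It reasoned that the transition state should share in that gain because it would already carry partial diene character. The forecaster thought that the loss of carbon dioxide should help to hold the barrier down as well.

For the two breaking bonds the forecaster expected an uneven pace. The forecaster reasoned that C3-C8 should be the weaker bond and that its cleavage should develop allylic character at C3. It expected C3-C8 to be stretched further at the transition state than C5-O9, and it thought that help from the lone pairs on O9 should arrive only later. The forecaster pictured both bonds well stretched and both products still unfinished, and it concluded that the transition state should be central. The forecaster guessed a figure for the barrier and for each of the two lengths.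

From here on the calculation speaks, one question at a time. What happens to the carbon-carbon bond? The path opens with C3-C8 measuring 1.52 Å at the reactant end of the path, and the optimised saddle point shows C3-C8 measuring 1.77 Å at the transition state.

The forecast of 2.22 Å for C3-C8 was 0.45 Å too long.

Next comes the carbon-oxygen bond, with C5-O9 measuring 1.43 Å at the reactant end of the path and then C5-O9 measuring 2.22 Å at the transition state. On that length, the forecast of 2.05 Å for C5-O9 was 0.17 Å too short. The forecast that C3-C8 would be stretched further than C5-O9 does not hold.

Bonds can also be followed by their electrons, and here charges are IAO charges and bond orders are Wiberg bond orders in the IAO basis, at B3LYP-D3(BJ)/def2-SVP. Around the ring, the saddle point has a C3-C1 bond order of 1.29 at the transition state and a C4-C5 bond order of 1.51, beside a C1-C4 bond order of 1.27. The departing fragment has an O9-C8 bond order of 1.53. For the two bonds that break, the bond order of C5-O9 at the transition state, 0.25, is smaller than that of C3-C8, 0.60. Among the charges, the path opens with O9 with a charge of -0.33 e at the reactant end of the path, and the saddle point has O9 with a charge of -0.44 e at the transition state.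

How far along the way do the two breaking bonds stand? Bond by bond, C3-C8 has covered 37% of the way to its product bond order, and C5-O9 has covered 73% of the way to its product bond order. C5-O9 is further along than C3-C8 at the transition state. The two breaking bonds have made 55% of their change in bond order on average at the transition state. As for the place of the saddle point on the path, the blind forecast that the transition state would be central holds: the saddle point is central.

What motion carries the molecule across? The saddle point has a single imaginary frequency of 486i cm-1. Of the stretching of the two breaking bonds in the imaginary mode, C3-C8 makes up 64%. The path has a single stage.

That leaves the energy. Energies are given in free energy (low modes after Grimme, 1 M) at ωB97M-V/def2-TZVP//B3LYP-D3(BJ)/def2-SVP in the gas phase, unless something else is named, and a barrier is counted from the reactant at its lowest located minimum. The step as a whole comes with a reaction energy of -10.4 kcal/mol in free energy (low modes after Grimme, 1 M) between the separate, relaxed molecules of the two sides at ωB97M-V/def2-TZVP//B3LYP-D3(BJ)/def2-SVP in the gas phase. For the climb to the saddle point, the calculation sets out a barrier in free energy (low modes after Grimme, 1 M) above the reactant at its lowest located minimum at ωB97M-V/def2-TZVP//B3LYP-D3(BJ)/def2-SVP in the gas phase that comes to 42.7 kcal/mol.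

The blind forecast of 31.0 kcal/mol for the barrier in free energy (low modes after Grimme, 1 M) above the reactant at its lowest located minimum at ωB97M-V/def2-TZVP//B3LYP-D3(BJ)/def2-SVP in the gas phase was 11.7 kcal/mol too low.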